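`N#CC[N+:5](=[CH2:7])[CH-:10][C:4]1=[C:1]([CH3:8])CCCC1`

When the group on N5 changes from difluoromethyl to cyanomethyl, what happens to the barrier of this hydrogen shift, and what differs at its transition state?

Let us begin with the drawing, and take it slowly. The cyanomethyl member reacts like this: `N#CC[N+:5](=[CH2:7])[CH-:10][C:4]1=[C:1]([CH3:8])CCCC1>>N#CC[N:5]([CH3:7])/[CH:10]=[C:4]1/CCCC[C:1]1=[CH2:8]`. The difluoromethyl member differs in the group on N5 and in nothing else: `C=[N+]([CH-]C1=C(C)CCCC1)C(F)F` gives `C=C1CCCC/C1=C/N(C)C(F)F`.

Now read the reactant atom by atom. N5 carries three carbon neighbours: the group we vary, the methylene end C7, double-bonded to N5, and C10, which is joined to the ring at C4. The ring holds six carbons. C1 is double-bonded to C4 and bears the methyl carbon C8. In the step, H8 moves from C8 to C7: H8-C8 breaks and H8-C7 forms. In the drawn product, C8-C1 and C4-C10 have risen to double bonds, while C1-C4 and N5-C7 have dropped to single bonds.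

Where does the change sit? The varied group stands on N5, one bond from C7, the carbon that receives H8. From N5, the path to C8, the carbon that gives H8 up, runs through C10, C4 and C1. Two things are open, then. What does the group do to the barrier? And what happens to each of the two bonds to H8?

Take the energies to begin with. Here the level is ωB97M-V/def2-TZVP//B3LYP-D3(BJ)/def2-SVP in the gas phase, energies are told in electronic energy and a barrier is measured from the reactant at its lowest located minimum, save where something else is named. In the calculation, going from the difluoromethyl member to the cyanomethyl member raises the barrier in electronic energy above the reactant at its lowest located minimum at ωB97M-V/def2-TZVP//B3LYP-D3(BJ)/def2-SVP in the gas phase by 1.8 kcal/mol, from 5.9 kcal/mol to 7.7 kcal/mol. Set beside that pair of barriers, the barrier in electronic energy above the reactant at its lowest located minimum at B3LYP-D3(BJ)/def2-SVP in the gas phase for the difluoromethyl member, 2.6 kcal/mol, is lower than that for the cyanomethyl member, 4.4 kcal/mol.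

Now look at each member's transition state. We begin with H8-C7, the bond forming on the carbon next to N5. H8-C7 at the transition state of the cyanomethyl member, 1.50 Å, is shorter than that bond at the transition state of the difluoromethyl member, 1.62 Å. How far has this bond come? For that we need a measure, and the bond orders are of Wiberg's kind, in the IAO basis, at B3LYP-D3(BJ)/def2-SVP. On that measure, the share of its change in bond order that H8-C7 has made at the transition state of the difluoromethyl member, 24%, is smaller than that at the transition state of the cyanomethyl member, 36%.

Next comes H8-C8, at the other end of the shift. H8-C8 at the transition state of the cyanomethyl member, 1.28 Å, is longer than that bond at the transition state of the difluoromethyl member, 1.22 Å, and the share of its change in bond order that H8-C8 has made at the transition state of the difluoromethyl member, 25%, is smaller than that at the transition state of the cyanomethyl member, 38%.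

Within each member, how do the two bonds stand against each other? H8-C8 and H8-C7 are about equally far along at the transition state of the difluoromethyl member, and at the transition state of the cyanomethyl member, H8-C8 and H8-C7 are about equally far along. Where on the path does the saddle point lie? The transition state is early in both members. And where does the step end? The reaction energy in electronic energy between the reactant and the product, each at its lowest located minimum at ωB97M-V/def2-TZVP//B3LYP-D3(BJ)/def2-SVP in the gas phase for the difluoromethyl member, -35.3 kcal/mol, is lower than that for the cyanomethyl member, -29.7 kcal/mol.

One question remains. Does the share of its bond-order change that H8-C8 has made at the transition state go along with the barrier in this pair?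

In this pair the lower barrier in electronic energy above the reactant at its lowest located minimum at ωB97M-V/def2-TZVP//B3LYP-D3(BJ)/def2-SVP in the gas phase goes with the smaller share of its change in bond order that H8-C8 has made at the transition state.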